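Bonds by atom label, straight from the drawing: `C[CH:8]=[C:3]=O.CO[CH:2]=[C:9]=O>>CO[C@@H:2]1[C:3](=O)[C@@H:8](C)[C:9]1=O`. As drawn, from left to right, this step is a [2+2] cycloaddition of two ketenes to a cyclobutane-1,3-dione. Two bonds form, C8-C9 and C3-C2. In methylketene, `C[CH:8]=[C:3]=O`, C8 carries the methyl group and one hydrogen, and C3 is the ketene carbon that bears the oxygen. In methoxyketene, `CO[CH:2]=[C:9]=O`, C2 carries the methoxy group and one hydrogen, and C9 is the ketene carbon that bears the oxygen. C8-C3 drops to a single bond, and C2-C9 drops to a single bond. Each new bond joins the substituted end of one ketene to the oxygen-bearing carbon of the other. The product, `CO[C@@H:2]1[C:3](=O)[C@@H:8](C)[C:9]1=O`, has a four-membered ring of C2, C3, C8 and C9, with C3 and C9 as its ketone carbons and stereocentres drawn at C2 and C8. Nothing was optimised in a solvent model: the gas-phase geometries are kept, and the energy in such a model is computed on them as they are; each barrier stands above the separated molecules; the barriers told here are electronic energies, all at B3LYP-D3(BJ)/def2-SVP. The barrier of this step is 5.2 kcal/mol in the gas phase, 3.1 kcal/mol in a conductor-like polarizable continuum model of toluene, a shift of -2.1 kcal/mol with the change of medium. Looking at all 51 counted steps of this class, the median shift of the barrier is -2.5 kcal/mol; eight of ten lie between -3.5 kcal/mol and -1.7 kcal/mol; this step, itself not counted, lies within that span. If a further step of this class is in question, take 2.5 kcal/mol off the value in the gas phase, and the result estimates that step's barrier in the conductor-like model of toluene; that estimate has a margin of 1.0 kcal/mol, the span's greatest distance from the median; such a margin leaves the continuum model's own error aside. With this step's own numbers the rule reads 5.2 kcal/mol less 2.5 kcal/mol, or 2.7 kcal/mol; in the conductor-like model of toluene the calculation finds 3.1 kcal/mol, and that leaves 0.4 kcal/mol, inside the margin; with nothing taken off the gap would be 2.1 kcal/mol.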